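`C[C@H]1[C@@H](N)[N@@H+:8]2[CH-:4][C@:2]12C`

The bonds at stake are N8-C2 and C2-C4, in `C[C@H]1[C@@H](N)[N@@H+:8]2[CH-:4][C@:2]12C>>CC1C(N)[NH:8][CH:4]=[C:2]1C`. A class here gathers steps in which the same bonds change; in this step a carbon-nitrogen bond breaks and a carbon-carbon single bond becomes a double bond; its fellow members are steps that start from one molecule, from a public data set, recomputed here. The class takes in which changing bonds share an atom and leaves out all else in a structure; in size the members go up to 10 non-hydrogen atoms.

The reactant is a fused bicyclic molecule with five ring atoms. N8 and C2 are its two bridgehead atoms, and the bond between them, N8-C2, is the edge shared by a three-membered ring and a four-membered ring. The three-membered ring consists of N8, C2 and C4. The four-membered ring runs from N8 through a carbon bearing an amino group and then a carbon bearing a methyl group to C2. N8 has four bonds, to C2, C4, the amino-bearing carbon and one hydrogen, and it carries a formal positive charge. C4 bears one hydrogen and a formal negative charge, and its other two bonds go to N8 and C2. C2 has four bonds, to N8, C4, the ring carbon with the methyl group and a methyl group of its own. In the step N8-C2 breaks and C2-C4 rises to a double bond. The product is a neutral molecule with a five-membered ring: N8 is an uncharged nitrogen bearing one hydrogen, and C4 bears one hydrogen and is doubly bonded to C2, which bears its methyl group.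

The two barriers are taken from the minimum at the reactant end of the path; one level serves throughout, B3LYP-D3(BJ)/def2-SVP in the gas phase, for geometries and harmonic frequencies too; in this class one molecule passes through the saddle point. Zero-point energy is what a molecule's vibrations keep at absolute zero; a barrier takes in its change from starting point to saddle point. In electronic energy the barrier is 12.8 kcal/mol, with zero-point energy 11.6 kcal/mol: this step's correction comes to -1.2 kcal/mol. 74 steps of the class are counted: their median correction is -1.1 kcal/mol, and four of five run from -1.4 kcal/mol to -0.7 kcal/mol; this step's correction lies inside that range. Taking 1.1 kcal/mol off the electronic barrier of each of these steps gave the one with zero-point energy to within 0.4 kcal/mol in at least four cases in five: the margin to keep. Applied here the rule yields 11.7 kcal/mol, the calculation 11.6 kcal/mol; that leaves 0.1 kcal/mol, which is inside the margin.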